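Notes to self, groups on and next to the reacting atoms, straight from the drawing: `COC(=O)[C:7](S(C)(=O)=O)=[N+:3]=[N-:6].FC(F)(F)[C:8]#[CH:1]>>COC(=O)[C@@:7]1(S(C)(=O)=O)[N:3]=[N:6][C:8](C(F)(F)F)=[CH:1]1`. As drawn, from left to right, this step is a 1,3-dipolar cycloaddition of a diazo compound to an alkyne.

The diazo carbon C7 carries a methyl ester group and a methylsulfonyl group, and its third link goes to N3. N3 bears the formal plus charge. N6, the end atom of the chain, bears the formal minus charge and has no further substituent. The alkyne has one substituent: C8 carries the trifluoromethyl group, and C1 carries a single hydrogen.

Two bonds form. C7-C1 joins the diazo carbon to the alkyne carbon that holds the hydrogen. N6-C8 joins the end nitrogen to the alkyne carbon that holds the trifluoromethyl group. C1-C8 is a triple bond in the alkyne and a double bond in the product. C7 has a double bond to N3 in the diazo compound and a single bond to N3 in the product, and neither nitrogen of the product has a formal charge. The product ring has five atoms, in the order C7, N3, N6, C8, C1. In the product, C7 has four different substituents: the ester group, the sulfonyl group, N3 and C1. It is drawn with one defined configuration, and neither reactant has a stereocentre.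

The geometries are those optimised in the gas phase, and a solvent model enters by single-point energies on them; the barriers told here are electronic energies, all at B3LYP-D3(BJ)/def2-SVP; the zero of every barrier is the separated molecules. This step has a barrier of 14.8 kcal/mol in a conductor-like polarizable continuum model of acetonitrile and one of 13.0 kcal/mol in the SMD (solvation model based on density) continuum model of acetonitrile, and the shift is -1.8 kcal/mol. Among the steps counted for the class, 520 in all, this change of model moves the barrier by -0.8 kcal/mol in the median; -1.3 kcal/mol to -0.2 kcal/mol covers eight of ten steps; this step, itself counted, lies below that span. Should a further step of the class come up, the barrier in the SMD model of acetonitrile is estimated as the one in the conductor-like model of acetonitrile less 0.8 kcal/mol; the margin on that is 0.6 kcal/mol (so far does the span reach from its median); that margin is on the change of model alone; with 0.6 kcal/mol of margin on 0.8 kcal/mol, eight cases of ten share the sign of the shift, while its size runs from -1.3 kcal/mol to -0.2 kcal/mol. For the step at hand, 14.8 kcal/mol less 0.8 kcal/mol gives 14.0 kcal/mol; computed in the SMD model of acetonitrile, the barrier is 13.0 kcal/mol; the two lie 1.0 kcal/mol apart, outside the margin; the barrier in the conductor-like model of acetonitrile, left as it is, lies 1.8 kcal/mol from the value computed in the SMD model of acetonitrile.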